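Bonds to make and break, by label, read off this drawing: `C[c:7]1[n:4][cH:2][cH:10][n:6][n:8]1.C[C:3](C)=[CH2:9]>>C[C@:7]12[N:4]=[CH:2][C@H:10]([N:6]=[N:8]1)[CH2:9][C:3]2(C)C`. The step drawn here, read from left to right, is a Diels-Alder reaction of an azine with an alkene.

The azine `C[c:7]1[n:4][cH:2][cH:10][n:6][n:8]1` is a six-membered ring of three nitrogens and three carbons, running C7, N4, C2, C10, N6, N8 and back to C7. N6 and N8 are neighbours, while N4 stands alone between C7 and C2. C7 carries the methyl group and is bonded to both N4 and N8. C2 and C10 are adjacent ring carbons, each with one hydrogen. The alkene `[CH2:9]=[C:3](C)C` has two unlike ends: C9 is a methylene end with two hydrogens, and C3 carries two methyl groups and no hydrogen.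

Two bonds have to be made: C7-C3 and C10-C9. C7 and C10 stand opposite each other in the ring, so the alkene spans the azine across that ring: its dimethyl-substituted carbon C3 bonds to the methyl-bearing C7, and its methylene end C9 bonds to C10. No bond has to be broken outright. The remaining changes are changes of order. C3-C9 drops to a single bond. In the ring, C7-N8, N6-C10, C7-N4 and C2-C10 each drop to a single bond. N8-N6 rises to a double bond, and N4-C2 rises to a double bond.

The product is `C[C:3]1(C)[CH2:9][C@@H:10]2[CH:2]=[N:4][C@@:7]1(C)[N:8]=[N:6]2`. New in it is a bicyclic skeleton: C7 and C10 are bridgeheads joined by three two-atom bridges, namely N4-C2, N8-N6 and C3-C9. C7 now bears its methyl group, N4, N8 and C3; C10 bears its hydrogen, C2, N6 and C9.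

Both barriers count from the separated molecules, at B3LYP-D3(BJ)/def2-SVP in the gas phase, with geometries and harmonic frequencies of that level; in this class two molecules meet at the saddle point. Zero-point energy is what a molecule's vibrations keep at absolute zero; a barrier takes in its change from starting point to saddle point. The barrier goes from 18.7 kcal/mol in electronic energy to 20.4 kcal/mol with zero-point energy: by +1.7 kcal/mol. Over 223 counted reactions of the class: a median of +1.8 kcal/mol, +1.5 kcal/mol to +2.1 kcal/mol for four in five. For a further reaction of the class: its electronic barrier plus 1.8 kcal/mol, margin 0.3 kcal/mol: enough in at least four of five counted reactions. This reaction's own sum, 20.5 kcal/mol, misses the computed 20.4 kcal/mol by 0.1 kcal/mol: inside the margin.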